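Bonds to track in `C[C@H:5]1[C:2](=O)[CH:1]=[C:4]1c1ccccc1F>>C/[CH:5]=[C:4](/c1ccccc1F)[CH:1]=[C:2]=O`: one breaks, C2-C5, and none forms between atoms that started apart. The left-hand molecule is a four-membered ring ketone, its ring closed by C1, C2, C5 and C4. C2 is the carbonyl carbon. C1 carries one hydrogen and a double bond to C4. C4 carries a phenyl ring with a fluorine on the ortho carbon. C5 is the ring's one stereocentre, with a methyl group and a hydrogen, and it sits between C2 and C4. When C2-C5 breaks, the ring opens to a chain. In the same step C1-C4 drops to a single bond, C2-C1 rises to a double bond and C4-C5 rises to a double bond. The product is an open-chain ketene: C2 now bears its oxygen and C1, with a double bond to each, and C5 bears its methyl group and hydrogen on a new double bond to C4, drawn with the methyl group and the aryl ring on opposite sides.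

This reaction's class has a card (the numbers of one class's reactions, counted together), which rests on 40 reactions of our own computing; each is, as drawn, an electrocyclic ring opening of a cyclobutenone to a vinylketene; without exception they start from a 4-methylcyclobutenone with a group at position 3; where a reaction has more than one path, the card counts the one that forms the new stereogenic double bond in the (E) form. The setting: electronic energy, ωB97M-V/def2-TZVP//B3LYP-D3(BJ)/def2-SVP, the gas phase; a barrier is measured from the minimum at the reactant end of the path. The card's barriers have a median of 31.4 kcal/mol; eight of ten lie between 28.8 kcal/mol and 32.1 kcal/mol. Estimating each member by the median of all the others gives a mean absolute error of 1.0 kcal/mol, and 78% of the members come out within two kcal/mol. For this reaction, left out of the count, the card says 31.4 kcal/mol. The barrier that the calculation finds for this reaction is 32.3 kcal/mol. Against the card's middle eight tenths this barrier lies over the span's upper end. The estimate stands 0.9 kcal/mol too low, which is about as large as the 1.0 kcal/mol that the card errs by on the mean. At the saddle point, C2-C5 measures 2.09 Å to 2.14 Å in eight of ten of the card's reactions, 2.11 Å by the card's estimate and 2.12 Å in the calculation.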